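Which bonds change in `C[CH:2]([CH3:7])[Se@:4](c1ccc(C#N)cc1)=[O:3]>>C[CH:2]=[CH2:7].N#Cc1ccc([Se:4][OH:3])cc1`, and how high is the barrier of that step?

H7-O3 has to form, while H7-C7 and C2-Se4 have to break. The step drawn here, read from left to right, is a selenoxide syn elimination.

Start with the reactant, `C[CH:2]([CH3:7])[Se@@:4](=[O:3])c1ccc(C#N)cc1`, an isopropyl aryl selenoxide. Its selenium atom, Se4, carries three groups as drawn: the oxygen O3 through a double bond, an aromatic ring with a cyano group para to selenium, and the secondary carbon C2. The drawing gives Se4 a defined configuration. C2 bears one hydrogen and two methyl groups. One of those methyl groups is C7, and H7 is one of its three hydrogens. The reacting atoms therefore make a connected chain within the one molecule: O3 on Se4, Se4 on C2, C2 on C7, and C7 on H7.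

Two neutral molecules stand on the right. C7-C2 rises to a double bond, which gives propene, `[CH2:7]=[CH:2]C`, where C7 is now a methylene end and C2 bears one hydrogen and the unlabelled methyl group. The other product is the selenenic acid `N#Cc1ccc([Se:4][OH:3])cc1`. Its selenium atom bears the ring and a singly bound O3, and O3 now bears the former H7.

Both barriers count from the reactant at its lowest located minimum, at B3LYP-D3(BJ)/def2-SVP, with geometries and harmonic frequencies of that level, as an ideal gas at 298.15 K and 1 atm; in this class one molecule passes through the saddle point.

To reach a free energy of activation the electronic barrier is corrected for zero-point energy, for thermal enthalpy and, through minus the temperature times its change, for entropy.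

This step has an electronic barrier of 16.9 kcal/mol; in free energy it stands at 13.7 kcal/mol: a correction of -3.2 kcal/mol.

The median of the corrections over 158 counted steps of this class is -3.6 kcal/mol; between -4.4 kcal/mol and -2.9 kcal/mol lie four of five; the step told here lies inside that range.

The rule to carry over: electronic barrier less 3.6 kcal/mol gives the barrier in free energy, within 0.8 kcal/mol for at least four in five counted steps.

Applied here the rule yields 13.3 kcal/mol, the calculation 13.7 kcal/mol; that leaves 0.4 kcal/mol, which is inside the margin. B3LYP-D3(BJ)/def2-SVP puts this step's electronic barrier too low: on the same geometries ωB97M-V/def2-TZVP gives 25.2 kcal/mol.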